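`C/[N+:9]([O-:1])=[CH:7]/C1CC1.CO[CH:6]=[CH2:2]>>CO[C@@H:6]1[O:1][N:9](C)[C@H:7](C2CC2)[CH2:2]1`

`CC/[CH:7]=[N+:9](/C)[O-:1].CO[CH:6]=[CH2:2]>>CC[C@H:7]1[N:9](C)[O:1][C@@H:6](OC)[CH2:2]1`

The pair shown is made of two reactions of a single class: each time, from left to right as drawn, a 1,3-dipolar cycloaddition of a nitrone to an alkene.

In both reactions the left-hand side holds the same alkene, `CO[CH:6]=[CH2:2]`, whose C6 bears a methoxy group and whose C2 is a terminal methylene carbon. The other left-hand molecule is in each case a nitrone in which C7 is doubly bonded to N9, N9 bears a methyl group and a positive formal charge, and O1 bears a negative formal charge: `C/[N+:9]([O-:1])=[CH:7]/C1CC1` in the cyclopropyl member, `CC/[CH:7]=[N+:9](/C)[O-:1]` in the ethyl member. The right-hand side is a single molecule, `CO[C@@H:6]1[O:1][N:9](C)[C@H:7](C2CC2)[CH2:2]1` for the cyclopropyl member and `CC[C@H:7]1[N:9](C)[O:1][C@@H:6](OC)[CH2:2]1` for the ethyl member, each with a saturated ring of five atoms: O1, N9, C7, C2 and C6. In both members two bonds form, C7-C2 and O1-C6, and these close the ring. C7-N9 drops to a single bond, C2-C6 drops to a single bond, and the formal charges on N9 and O1 are gone. The one group that is changed is the substituent on C7: cyclopropyl in the cyclopropyl member, ethyl in the ethyl member. On the left-hand side it stands on a carbon of the C7-N9 double bond; on the right-hand side it stands on the ring atom C7, bonded to N9 and C2.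

Only the level changes; the reaction energies stay electronic and in the gas phase; the same structures, those optimised at B3LYP-D3(BJ)/def2-SVP, are used at both levels; reaction energies are ranked with their signs, the more negative being the lower, and not ranked at 1.0 kcal/mol or less apart; right-hand side less left-hand side, taken between the separate, relaxed molecules of the two sides: that is either member's reaction energy.

For the reaction energy at B3LYP-D3(BJ)/def2-SVP the calculation returns -33.0 kcal/mol for the cyclopropyl member and -32.5 kcal/mol for the ethyl member; with a difference of 0.5 kcal/mol no lower member is named.

At ωB97M-V/def2-TZVP the reaction energy of the cyclopropyl member is -37.7 kcal/mol and that of the ethyl member -35.5 kcal/mol: the cyclopropyl member is lower in reaction energy by 2.2 kcal/mol.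

Run the ethyl member's reaction forwards and the cyclopropyl member's backwards, on paper: the energy of that exchange is the ethyl member's reaction energy less the cyclopropyl member's.

As the level changes, the cyclopropyl member's reaction energy shifts by -4.7 kcal/mol, the ethyl member's by -3.0 kcal/mol; that takes the difference from +0.5 kcal/mol to +2.2 kcal/mol: a change of 1.7 kcal/mol.

From 643 reactions of this class 534 pairs were formed and counted: by size, reaction energies shift by 3.7 kcal/mol in the median and differences change by 0.8 kcal/mol; eight in ten differences change by no more than 1.6 kcal/mol; 385 pairs can be ranked at B3LYP-D3(BJ)/def2-SVP, and at ωB97M-V/def2-TZVP the ranking is unchanged in 341, reversed in 1 and lost, as too close, in 43; this pair is one of the pairs counted for the class.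

If a pair is a new one of this class, take the difference at ωB97M-V/def2-TZVP to be its value at B3LYP-D3(BJ)/def2-SVP: within 1.6 kcal/mol of that value eight times out of ten; the lower member stays the lower in 341 of 385 pairs that can be ranked; for a single reaction energy the median shift is 3.7 kcal/mol: at least twice a difference's 0.8 kcal/mol; the accuracy of either level is not what these counts test.

Carried over unchanged, this pair's difference would be off by 1.7 kcal/mol, outside the 1.6 kcal/mol allowed; at B3LYP-D3(BJ)/def2-SVP no lower member can be named, while at ωB97M-V/def2-TZVP the cyclopropyl member lies lower.

How often such an estimate holds was counted on some computed cases of the class; for further cases it may hold less often.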